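Exam question: in the reaction `N#Cc1cccc([N:6]=[N+:4]=[N-:9])c1.C/[CH:2]=[CH:8]\C=O>>C[C@@H:2]1[N:9]=[N:4][N:6](c2cccc(C#N)c2)[C@@H:8]1C=O`, where on the path does the transition state lie, and how high is the barrier?

The ring in which the bonds change has five atoms: N6, N4 and N9 of the azide `N#Cc1cccc([N:6]=[N+:4]=[N-:9])c1`, and C8 and C2 of the partner `C/[CH:2]=[CH:8]\C=O`. N6 carries the benzene ring with its cyano group, N4 is the central nitrogen of the chain, and N9 is its other end. C8 carries the carbonyl group, C2 carries the methyl group, and a double bond joins the two carbons. N6 and N9 are the two ends of the chain, so these ends meet the two carbons and N4 stays between them.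

The product `C[C@@H:2]1[N:9]=[N:4][N:6](c2cccc(C#N)c2)[C@@H:8]1C=O` contains every atom of the two reactants. In its ring, N9 is bonded to C2 and to N4, N4 to N6, N6 to C8, and C8 to C2. The benzene ring stays on N6, and the methyl and carbonyl groups stay on C2 and C8. Two bonds form, N6-C8 and N9-C2. C8-C2 drops to a single bond, and N6-N4 drops to a single bond as well.

The step drawn here, read from left to right, is a 1,3-dipolar cycloaddition of an azide to an alkene. The path has a single stage.

The path is now followed from the reactant end. Here the level is B3LYP-D3(BJ)/def2-SVP in the gas phase, energies are told in electronic energy and a barrier is measured from the complex of the two partners, save where something else is named. The bond orders are of Wiberg's kind, in the IAO basis.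

Where does the transition state lie? The transition state is reached at 45% of the stretch of the path in which the bonds change. The two bonds to look at there are N6-C8 and N9-C2. 45% into the stretch of the path in which the bonds change, the electronic energy at B3LYP-D3(BJ)/def2-SVP in the gas phase stands at 20.9 kcal/mol above the complex of the two partners; N6-C8 is 2.19 Å long (bond order 0.30), N9-C2 is 1.98 Å long (0.45).

How high is the barrier? The calculation gives a barrier of 20.9 kcal/mol at B3LYP-D3(BJ)/def2-SVP in the gas phase, in electronic energy, above the complex of the two partners. Beside it stands a barrier of 25.6 kcal/mol at ωB97M-V/def2-TZVP//B3LYP-D3(BJ)/def2-SVP in the gas phase, in electronic energy, above the complex of the two partners.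

Is this transition state early or late? At the transition state the two forming bonds stand, on average, at 38% of their change in bond order; under 40% counts as early and over 60% as late, so it is early; the per cent of the stretch measures something else, the place on the way.

The next bonds to look at are N6-C8 and N9-C2. 96% into the stretch of the path in which the bonds change, the electronic energy at B3LYP-D3(BJ)/def2-SVP in the gas phase stands at 3.5 kcal/mol below the complex of the two partners; N6-C8 is 1.61 Å long (bond order 0.86), N9-C2 is 1.50 Å long (0.96). The point at 96% of that stretch is not the path's end: its energy stands 12.5 kcal/mol above the minimum at the product end of the path. The step as drawn has a reaction energy of -16.0 kcal/mol at B3LYP-D3(BJ)/def2-SVP in the gas phase, in electronic energy, between the minima at the two ends of the path.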